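Here is what the forecaster saw, and what you see now: `C[C:7](C)=[CH2:6].N[CH:5](N)[CH3:1]>>N[C:5](N)=[CH2:1].C[CH:7](C)[CH3:6]`. Partner A is `[CH3:1][CH:5](N)N`, which bears C1, C5, H5 and H1, and partner B is `[CH2:6]=[C:7](C)C`, which bears C6 and C7. What came to mind at first sight? The forecaster reasoned that the two amino groups on C5 would make H5 strongly hydride-like. A hydride should seek the alkene carbon best able to bear positive charge, and that would be C7 with its two methyl groups. H1 would then move as a proton-like atom from C1 to C6.

Now read the drawing yourself. C5 carries both amino groups and H5, C1 is the methyl carbon that bears H1, C7 carries two methyl groups, and C6 is the methylene end. The bonds H5-C5 and H1-C1 break, C7-H5 and C6-H1 form, C5-C1 rises to a double bond and C7-C6 drops to a single bond. The reacting atoms C5, H5, C7, C6, H1 and C1 form a ring of six atoms at the transition state.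

How hard should that be? The forecaster argued that this push and pull should ease the step compared with a bare alkane and a bare alkene. Two carbon-hydrogen bonds would still have to break, and the forecaster judged that this cost should keep a barrier in place. And the look of the saddle point? The forecaster reasoned that hydrogenating the alkene should roughly pay for dehydrogenating partner A. A reaction close to balance should have a central transition state. What about the lengths? A hydride-like H5 was expected to lead, so the forecaster pictured H5-C5 as stretched beyond a symmetric picture. The forming bond C6-H1 was expected to trail a little and to stay the longer of the two.

Now you open the calculation. The level is M06-2X/def2-TZVP//B3LYP-D3(BJ)/def2-SVP in the gas phase and the energies are given in electronic energy, unless something else is named; a barrier is counted from the separated molecules. How high is the climb? Keeping the structures of the saddle point and of the minima on both sides as B3LYP-D3(BJ)/def2-SVP gave them, the barrier in electronic energy above the separated molecules in the gas phase is 43.4 kcal/mol at B3LYP-D3(BJ)/def2-SVP, 54.4 kcal/mol at ωB97M-V/def2-TZVP and 54.0 kcal/mol at M06-2X/def2-TZVP. The blind forecast of 38.0 kcal/mol for the barrier in electronic energy above the separated molecules at M06-2X/def2-TZVP//B3LYP-D3(BJ)/def2-SVP in the gas phase came out 16.0 kcal/mol too low.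

What does the step give back? Between the two sides stands a -8.2 kcal/mol reaction energy in electronic energy between the separate, relaxed molecules of the two sides at M06-2X/def2-TZVP//B3LYP-D3(BJ)/def2-SVP in the gas phase. At this level the step lies further downhill than the near balance that the forecaster expected. And where does the climb go? Bending each molecule into its saddle shape costs energy, and the electronic distortion energy of partner B at B3LYP-D3(BJ)/def2-SVP in the gas phase, 19.5 kcal/mol, is smaller than that of partner A, 51.5 kcal/mol. Then the bent partners meet, with an electronic interaction energy of -27.7 kcal/mol between the two distorted partners at the transition state at B3LYP-D3(BJ)/def2-SVP in the gas phase.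

Turn now to the electrons, and take one convention along: the charges are IAO charges and the bond orders are of Wiberg's kind, in the IAO basis, at B3LYP-D3(BJ)/def2-SVP. Which way does charge travel? Partner A has given up 0.17 e of charge at the transition state, and partner B has taken up 0.17 e of charge at the transition state. For the frontier orbitals, the gap from the HOMO of partner B to the LUMO of partner A at B3LYP-D3(BJ)/def2-SVP, 7.9 eV, is larger than the gap from the HOMO of partner A to the LUMO of partner B at B3LYP-D3(BJ)/def2-SVP, 6.9 eV.

Next, the distances. Take the breaking bond at C5, where the path offers an H5-C5 distance of 1.11 Å at the reactant end of the path, then an H5-C5 distance of 1.45 Å at the transition state. The forecast of 1.35 Å for H5-C5 came out 0.10 Å too short, which counts as a hit. Turn to the bond forming at C6, where the path offers a C6-H1 distance of 1.10 Å at the product end of the path and a C6-H1 distance of 1.49 Å at the transition state. The forecast of 1.45 Å for C6-H1 came out 0.04 Å too short, which counts as a hit. The two remaining bonds complete the ring, with a C7-H5 distance of 1.29 Å and an H1-C1 distance of 1.30 Å.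

How far has each bond come? The bond order of C7-H5 at the transition state, 0.54, is larger than that of C6-H1, 0.39, and the bond order of H5-C5 at the transition state, 0.38, is smaller than that of H1-C1, 0.57. In the carbon frame you read a bond order of 1.25 for C5-C1 at the transition state and a bond order of 1.29 for C7-C6. On the forming side, C7-H5 has covered 58% of the way to its product bond order, and C6-H1 has covered 40% of the way to its product bond order. On the breaking side, H5-C5 has covered 59% of the way to its product bond order, and H1-C1 has covered 41% of the way to its product bond order. The four forming and breaking bonds have made 49% of their change in bond order on average, with a synchronicity of 0.88 at the transition state. Along the path the bonds change in one stage. What look does that give the saddle point? The blind forecast that the transition state would be central holds: the saddle point is central.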